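The question: for the step `C[C@@:7]1(c2ccccn2)[CH:4]=[CH:2][CH2:5][S:8]1(=O)=O>>C/[C:7](c1ccccn1)=[CH:4]/[CH:2]=[CH2:5].O=[S:8]=O`, how high is the barrier, and what does each level of theory give for it? On the left, C7 carries a methyl group and a pyridyl group, the latter joined through the ring carbon next to the ring nitrogen. C7 is also bonded to S8 and to the alkene carbon C4. S8 bears two oxygens, each drawn with a double bond, and its second carbon neighbour is the methylene carbon C5. C4 and C2 share the double bond of the ring, and C2 is bonded to C5. The ring as drawn has five atoms: C7, C4, C2, C5 and S8.

On the right, the methyl and pyridyl groups remain on C7, and S8 stands apart with its two oxygens. Two bonds break, C7-S8 and C5-S8. As drawn, C7-C4 rises to a double bond, C2-C5 rises to a double bond, and C4-C2 drops to a single bond. As drawn, from left to right, this step is a cheletropic loss of sulfur dioxide from a 3-sulfolene to a diene.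

The saddle point and the minima on both sides were optimised at B3LYP-D3(BJ)/def2-SVP, and every other level is a single point on those geometries. How high is the saddle point at the geometry's own level, how large is the reaction energy there, and what does each single point give for the two? What follows is electronic energy at B3LYP-D3(BJ)/def2-SVP in the gas phase wherever nothing else is named, with each barrier counted from the reactant at its lowest located minimum.

The calculation finds a 19.2 kcal/mol barrier in electronic energy above the reactant at its lowest located minimum at B3LYP-D3(BJ)/def2-SVP in the gas phase for this step. Beside it stands a 7.6 kcal/mol reaction energy in electronic energy between the separate, relaxed molecules of the two sides at B3LYP-D3(BJ)/def2-SVP in the gas phase.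

What does a change of basis set alone give? The first single point differs from the geometry's own level in its basis set and nothing else. Its saddle point lies at a 20.6 kcal/mol barrier in electronic energy above the reactant at its lowest located minimum at B3LYP-D3(BJ)/6-31G(d)//B3LYP-D3(BJ)/def2-SVP in the gas phase. For the whole step, this single point has a 9.0 kcal/mol reaction energy in electronic energy between the separate, relaxed molecules of the two sides at B3LYP-D3(BJ)/6-31G(d)//B3LYP-D3(BJ)/def2-SVP in the gas phase. Set against B3LYP-D3(BJ)/def2-SVP, B3LYP-D3(BJ)/6-31G(d)//B3LYP-D3(BJ)/def2-SVP raises the barrier, counted from the reactant at its lowest located minimum, by 1.4 kcal/mol, both in electronic energy in the gas phase.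

The next single point differs from the geometry's own level in both functional and basis set. For the saddle point it yields a 27.7 kcal/mol barrier in electronic energy above the reactant at its lowest located minimum at M06-2X/6-311+G(d,p)//B3LYP-D3(BJ)/def2-SVP in the gas phase. The step as a whole comes out with a 12.4 kcal/mol reaction energy in electronic energy between the separate, relaxed molecules of the two sides at M06-2X/6-311+G(d,p)//B3LYP-D3(BJ)/def2-SVP in the gas phase. Set against B3LYP-D3(BJ)/def2-SVP, M06-2X/6-311+G(d,p)//B3LYP-D3(BJ)/def2-SVP raises the barrier, counted from the reactant at its lowest located minimum, by 8.5 kcal/mol, both in electronic energy in the gas phase.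

Two single points remain, and each again differs in both functional and basis set. The first of them places the saddle point at a 30.3 kcal/mol barrier in electronic energy above the reactant at its lowest located minimum at PBE0-D3(BJ)/def2-TZVP//B3LYP-D3(BJ)/def2-SVP in the gas phase. Its figure for the whole step is a 20.4 kcal/mol reaction energy in electronic energy between the separate, relaxed molecules of the two sides at PBE0-D3(BJ)/def2-TZVP//B3LYP-D3(BJ)/def2-SVP in the gas phase. Set against B3LYP-D3(BJ)/def2-SVP, PBE0-D3(BJ)/def2-TZVP//B3LYP-D3(BJ)/def2-SVP raises the barrier, counted from the reactant at its lowest located minimum, by 11.1 kcal/mol, both in electronic energy in the gas phase.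

The last single point assigns the saddle point a 32.3 kcal/mol barrier in electronic energy above the reactant at its lowest located minimum at ωB97X-D/def2-TZVP//B3LYP-D3(BJ)/def2-SVP in the gas phase. For the whole step, it comes to a 13.0 kcal/mol reaction energy in electronic energy between the separate, relaxed molecules of the two sides at ωB97X-D/def2-TZVP//B3LYP-D3(BJ)/def2-SVP in the gas phase. Set against B3LYP-D3(BJ)/def2-SVP, ωB97X-D/def2-TZVP//B3LYP-D3(BJ)/def2-SVP raises the barrier, counted from the reactant at its lowest located minimum, by 13.1 kcal/mol, both in electronic energy in the gas phase.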